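`C[C:9](C)=[N+:4](C1CC1)[BH3-:1]`

Two bonds are at stake, H1-C9 to be made and B1-H1 to be broken, in `C[C:9](C)=[N+:4](C1CC1)[BH3-:1]>>C[CH:9](C)[N:4](C1CC1)[BH2:1]`. As drawn, from left to right, this step is a hydride shift from boron to carbon in the Lewis adduct of a borane and an imine. The step starts from the Lewis adduct of the borane and the imine, and the B-N bond stays; the saddle point and the path are computed here for that adduct alone, in the gas phase.

What is the molecule on the left? Its boron, B1, carries three hydrogens, H1 among them, and a formal negative charge, and it is bonded to N4. N4 carries the formal positive charge, a cyclopropyl ring and a double bond to C9. C9 bears two methyl groups.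

What is the molecule on the right? It is neutral, and N4 has three partners: B1, C9 and the cyclopropyl ring. B1 carries two hydrogens beside N4. C9 bears the former H1 and the two methyl groups beside N4, an isopropyl group on nitrogen.

What happens at C9 and B1? C9-N4 drops to a single bond. C9 goes from three neighbours to four, and B1 goes from four neighbours to three.

Both levels are run on one set of geometries, from B3LYP-D3(BJ)/def2-SVP; each reaction energy is taken between the reactant and the product, each at its lowest located minimum; electronic energies in the gas phase are used throughout. This step's reaction energy reads -24.1 kcal/mol at B3LYP-D3(BJ)/def2-SVP and -22.7 kcal/mol at B3LYP-D3(BJ)/def2-TZVP: a shift of +1.4 kcal/mol. Among the 90 steps counted for this class, the median shift is +1.3 kcal/mol and eight of ten fall between +0.9 kcal/mol and +1.6 kcal/mol; this step is among those counted and lies inside that span. For a further step in this class, the class's rule gives that step's reaction energy at B3LYP-D3(BJ)/def2-TZVP as the one at B3LYP-D3(BJ)/def2-SVP plus 1.3 kcal/mol, usually to within 0.4 kcal/mol, as far as that span reaches from the median; what the margin covers is the shift's spread among the counted steps, not the error of either level. This step by the rule: -24.1 kcal/mol plus 1.3 kcal/mol comes to -22.8 kcal/mol; the calculation at B3LYP-D3(BJ)/def2-TZVP has -22.7 kcal/mol; the two values lie 0.1 kcal/mol apart, inside the margin.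

How often such an estimate holds was counted on some computed cases of the class; for further cases it may hold less often.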